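`C[C:1]([CH3:9])=[CH:3]/[C:2](C)=[N:8]/c1ccccc1Cl`

I read the groups first. C1 carries two methyl groups, and C9 is one of them. H9 sits on C9. C3 bears one hydrogen and joins C1 to C2. C2 carries a methyl group and a double bond to N8. N8 carries a phenyl ring with a chlorine beside the point of attachment. So the chain runs C9, C1, C3, C2, N8.

Here is the step as drawn: `C[C:1]([CH3:9])=[CH:3]/[C:2](C)=[N:8]/c1ccccc1Cl>>C[C:1](=[CH2:9])/[CH:3]=[C:2](/C)[NH:8]c1ccccc1Cl`

The step drawn here, read from left to right, is a [1,5] sigmatropic shift of hydrogen from a methyl group, cis to the imine carbon and facing the lone pair of nitrogen, to the nitrogen of a 1-azadiene, giving a dienamine.

Now the bonds. H9-N8 forms. H9-C9 breaks. C9-C1 rises to a double bond. C3-C2 rises to a double bond. C1-C3 drops to a single bond. C2-N8 drops to a single bond.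

Now for what one would expect from the structures alone. The forecaster reasoned that a hydrogen moving across this conjugated chain would move in a concerted way. It expected one stage and one transition state, with no intermediate. It expected H9-C9 and H9-N8 to change together. The forecaster judged the trade of bonds to be close to thermoneutral, so it expected a transition state near the middle of the path. The forecaster reasoned that partial breaking of a strong carbon-hydrogen bond would be the price of the barrier, and it guessed a figure for that barrier.

I fix the convention before I take any number. Energies are given in electronic energy at B3LYP-D3(BJ)/def2-SVP in the gas phase and a barrier is counted from the minimum at the reactant end of the path, unless something else is named. Bond orders are Wiberg bond orders in the IAO basis.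

I watch H9 now, between C9 and N8. At 8% of the stretch of the path in which the bonds change, the electronic energy at B3LYP-D3(BJ)/def2-SVP in the gas phase is 10.0 kcal/mol above the minimum at the reactant end of the path, with H9-N8 at 1.86 Å (bond order 0.06), H9-C9 at 1.10 Å (0.87).

Where does the transition state lie? The transition state lies at 46% of the stretch of the path in which the bonds change. For its position, the blind forecast that the transition state would be central holds: at the transition state the two forming and breaking bonds stand, on average, at 54% of their change in bond order; under 40% counts as early and over 60% as late, so it is central; the per cent of the stretch measures something else, the place on the way.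

How high is the climb? The computed answer starts with a barrier that comes to 29.2 kcal/mol in electronic energy above the minimum at the reactant end of the path at ωB97M-V/def2-TZVP//B3LYP-D3(BJ)/def2-SVP in the gas phase. The path's own figure is a barrier that comes to 25.7 kcal/mol in electronic energy above the minimum at the reactant end of the path at B3LYP-D3(BJ)/def2-SVP in the gas phase. The blind forecast of 33.0 kcal/mol for the barrier in electronic energy above the minimum at the reactant end of the path at B3LYP-D3(BJ)/def2-SVP in the gas phase turned out 7.3 kcal/mol too high.

Do H9-C9 and H9-N8 change together, or one after the other? At the transition state, H9-C9 and H9-N8 are about equally far along. H9-C9 has made half of its change by 43% of the stretch of the path in which the bonds change. H9-N8 has made half of its change by 45% of that stretch. On the sequence, the blind forecast that the two bonds would change together along the path is left without a verdict here. The forecast that the path would run in one stage holds: along the path the bonds change in one stage.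

I go back to H9 at the top of the climb, with C9 and N8 on either side. At 46% of the stretch of the path in which the bonds change, the electronic energy at B3LYP-D3(BJ)/def2-SVP in the gas phase is 25.7 kcal/mol above the minimum at the reactant end of the path, with H9-N8 at 1.30 Å (bond order 0.45), H9-C9 at 1.41 Å (0.43). From the point at 46% of that stretch the energy has 21.6 kcal/mol yet to fall to the minimum at the product end of the path. The calculation gives a reaction energy that comes to 4.1 kcal/mol in electronic energy between the minima at the two ends of the path at B3LYP-D3(BJ)/def2-SVP in the gas phase. At this level, the step lies on the uphill side of the forecaster's guess that it would be close to thermoneutral.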